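What does the barrier of the step `CO/[CH:5]=[CH:9]/COC/[CH:4]=[CH:8]/[CH:3]=[CH:7]/Cl>>CO[C@H:5]1[C@@H:9]2COC[C@@H:4]2[CH:8]=[CH:3][C@@H:7]1Cl` come to at each level of theory, on one set of optimised geometries?

Two bonds have to be made, C4-C9 and C7-C5, and no bond breaks outright. C9-C5 drops to a single bond, and so do C4-C8 and C3-C7, while C8-C3 rises to a double bond. The methoxy group stands on C5 and the chlorine atom on C7. C9 and C4 are linked through a methylene group, the ether oxygen and a second methylene group. In the product, a six-membered ring of C4, C8, C3, C7, C5 and C9 shares the C4-C9 bond with a five-membered ring that holds the oxygen atom. As drawn, from left to right, this step is an intramolecular Diels-Alder reaction.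

The saddle point and the minima on both sides were optimised at B3LYP-D3(BJ)/def2-SVP in the gas phase, and the ring fusion at the saddle point is cis. Every other level is a single point on those geometries. Three questions are open. What does going to each other level do to the barrier? How high is the barrier at each level? Which reaction energy goes with each level?

The setting, unless another is named: electronic energy, B3LYP-D3(BJ)/def2-SVP, the gas phase, with a barrier measured from the reactant at its lowest located minimum.

Three single points stand on the optimised geometries, taken here one functional after another and then one basis set after another. For the opening one, from B3LYP-D3(BJ)/def2-SVP to B3LYP/def2-SVP//B3LYP-D3(BJ)/def2-SVP the barrier, counted from the reactant at its lowest located minimum, rises by 8.5 kcal/mol; both barriers are in electronic energy in the gas phase. The second brings in another functional on the same basis set, and for it from B3LYP-D3(BJ)/def2-SVP to ωB97X-D/def2-SVP//B3LYP-D3(BJ)/def2-SVP the barrier, counted from the reactant at its lowest located minimum, rises by 4.0 kcal/mol; both barriers are in electronic energy in the gas phase. The third keeps the functional of the second and changes the basis set, and here from B3LYP-D3(BJ)/def2-SVP to ωB97X-D/def2-TZVP//B3LYP-D3(BJ)/def2-SVP the barrier, counted from the reactant at its lowest located minimum, rises by 6.9 kcal/mol; both barriers are in electronic energy in the gas phase.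

With the shifts in hand, the barriers themselves come next, in the same order. In the calculation, on the geometries optimised at B3LYP-D3(BJ)/def2-SVP, the saddle point's and those of the minima on both sides, the barrier in electronic energy above the reactant at its lowest located minimum in the gas phase comes to 27.6 kcal/mol at B3LYP-D3(BJ)/def2-SVP, 36.1 kcal/mol at B3LYP/def2-SVP, 31.6 kcal/mol at ωB97X-D/def2-SVP and 34.5 kcal/mol at ωB97X-D/def2-TZVP.

The whole step, from the open chain to the fused rings, remains. At the geometry's own level the calculation assigns it a -32.1 kcal/mol reaction energy between the reactant and the product, each at its lowest located minimum, in electronic energy at B3LYP-D3(BJ)/def2-SVP in the gas phase. The opening single point gives a -25.0 kcal/mol reaction energy between the reactant and the product, each at its lowest located minimum, in electronic energy at B3LYP/def2-SVP//B3LYP-D3(BJ)/def2-SVP in the gas phase. The second single point gives a -39.7 kcal/mol reaction energy between the reactant and the product, each at its lowest located minimum, in electronic energy at ωB97X-D/def2-SVP//B3LYP-D3(BJ)/def2-SVP in the gas phase. The third closes the series with a -34.0 kcal/mol reaction energy between the reactant and the product, each at its lowest located minimum, in electronic energy at ωB97X-D/def2-TZVP//B3LYP-D3(BJ)/def2-SVP in the gas phase.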